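Groups at the reacting atoms, straight off `C=CC[N:9]=[N+:3]=[N-:8].CC[C:2](C)=[CH2:4]>>C=CC[N:9]1[N:3]=[N:8][C@:2](C)(CC)[CH2:4]1`: N9 carries an allyl group, C2 carries a methyl and an ethyl group, and C4 is a methylene end with two hydrogens. The step drawn here, read from left to right, is a 1,3-dipolar cycloaddition of an azide to an alkene.

Left side, notes for later: `C=CC[N:9]=[N+:3]=[N-:8]` is allyl azide, a chain of three nitrogens, N9, N3 and N8, with the formal plus charge on the middle atom N3 and the formal minus charge on the end atom N8. The allyl group has a terminal carbon-carbon double bond of its own at its far end. The partner `[CH2:4]=[C:2](C)CC` is an alkene whose double bond C4-C2 joins the methylene end to the carbon with the two alkyl groups. Right side: `C=CC[N:9]1[CH2:4][C@@:2](C)(CC)[N:8]=[N:3]1` is one neutral molecule built on a five-membered ring of N9, N3, N8, C2 and C4, with a double bond between N3 and N8. Two bonds form, N9-C4 and N8-C2. C4-C2 drops to a single bond, and N9-N3 drops to a single bond. C2 now holds four different groups, N8, C4, methyl and ethyl, and the product is drawn with one defined configuration at that carbon.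

Only the level of the energy changes: the geometries are those of B3LYP-D3(BJ)/def2-SVP; reaction energies are differences between the separate, relaxed molecules of the two sides; all energies are electronic energies in the gas phase. This step's reaction energy is -29.4 kcal/mol at B3LYP-D3(BJ)/def2-SVP and -22.5 kcal/mol at B3LYP-D3(BJ)/def2-TZVP, a shift of +6.9 kcal/mol. Within the class, over 636 counted steps, the median shift is +6.8 kcal/mol and eight of ten fall between +6.1 kcal/mol and +8.1 kcal/mol; among those counted, this step lies inside that span. For a further step of this class, add 6.8 kcal/mol to the value at B3LYP-D3(BJ)/def2-SVP, and the result estimates its reaction energy at B3LYP-D3(BJ)/def2-TZVP, with a margin of 1.3 kcal/mol, as far as that span reaches from the median; such a margin covers the move from one level to the other and says nothing of the error left at the second. This step by the rule: -29.4 kcal/mol plus 6.8 kcal/mol comes to -22.6 kcal/mol; the value computed at B3LYP-D3(BJ)/def2-TZVP is -22.5 kcal/mol; 0.1 kcal/mol apart, inside the margin. On the same geometries the more reliable ωB97M-V/def2-TZVP gives this step a reaction energy of -32.4 kcal/mol.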